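The question is what barrier, what lengths of the two breaking bonds and what kind of transition state belong to the step `CC[C@@:6]1(C(C)(C)C)[CH2:1][C:7](=O)[O:3]1>>CC[C:6](C(C)(C)C)=[O:3].O=[C:7]=[CH2:1]`. The forecaster could see the structures, the bonds that change, the level and the medium, and it could see no number of the calculation.

As drawn, from left to right, this step is a [2+2] cycloreversion of a beta-lactone to a ketene and a carbonyl compound.

The reactant `CC[C@@:6]1(C(C)(C)C)[CH2:1][C:7](=O)[O:3]1` is a four-membered ring of three carbon atoms and one oxygen atom. C6 carries an ethyl group and a tert-butyl group. The ring oxygen O3 links C6 to C7, and the methylene carbon C1 links C6 to C7 on the other side. C7 is the carbonyl carbon of the lactone. C1-C6 and O3-C7 break, so the ring falls apart into two molecules. The products are the carbonyl compound `CC[C:6](=[O:3])C(C)(C)C` and the ketene `[CH2:1]=[C:7]=O`. C6-O3 rises to a double bond, and C1-C7 rises to a double bond.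

The forecaster reasoned that the substituted C6 would carry positive charge in a highly polarized transition state. It reasoned that the ethyl and tert-butyl groups would stabilize that charge, and that the barrier would therefore lie below that of less substituted rings. The forecaster expected C1-C6 to be considerably elongated at the transition state. The forecaster pictured O3-C7 as a bond that would be only modestly stretched. The forecaster judged the transition state to be central overall. The forecaster guessed one figure for the barrier and one length for each breaking bond.

The three parts are taken in turn, beginning with the geometry and ending with the energy. The answer starts from the ring itself, with C1-C6 measuring 1.55 Å at the reactant end of the path and O3-C7 measuring 1.37 Å. The saddle point of the step has a single imaginary frequency of 476i cm-1. C1-C6 makes up 44% of the stretching of the two breaking bonds in the imaginary mode, and O3-C7 makes up 56% of the stretching of the two breaking bonds in the imaginary mode.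

Turning to the distances, the optimised structure has C1-C6 measuring 2.39 Å at the transition state. The forecast of 2.20 Å for C1-C6 is 0.19 Å shorter than the calculated value. Across the ring, the computed geometry has O3-C7 measuring 1.64 Å. The forecast of 1.65 Å for O3-C7 is 0.01 Å longer than the calculated value and counts as a hit.

Charges are IAO charges and bond orders are Wiberg bond orders in the IAO basis, at B3LYP-D3(BJ)/def2-SVP. The two bonds that break show C1-C6 with a bond order of 0.30 at the transition state and O3-C7 with a bond order of 0.57. The other two ring bonds stand at C1-C7 with a bond order of 1.37 and C6-O3 with a bond order of 1.34. Measured against the full change, C1-C6 stands at 69% of its change in bond order, and O3-C7 stands at 46% of its change in bond order. At the transition state, O3-C7 is less advanced than C1-C6. On average the two breaking bonds stand at 57% of their change in bond order at the transition state. On the look of the saddle point, the blind forecast that the transition state would be central holds: this is a central transition state. Along the path the bonds change in one stage.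

That leaves the height of the climb. For the energies, what follows is electronic energy at ωB97M-V/def2-TZVP on geometries from B3LYP-D3(BJ)/def2-SVP in the gas phase wherever nothing else is named, with each barrier counted from the minimum at the reactant end of the path. For the step from end to end, the calculation has a reaction energy of 22.0 kcal/mol in electronic energy between the minima at the two ends of the path at ωB97M-V/def2-TZVP//B3LYP-D3(BJ)/def2-SVP in the gas phase. The climb to the saddle point comes out as a barrier of 56.1 kcal/mol in electronic energy above the minimum at the reactant end of the path at ωB97M-V/def2-TZVP//B3LYP-D3(BJ)/def2-SVP in the gas phase. The blind forecast of 34.0 kcal/mol for the barrier in electronic energy above the minimum at the reactant end of the path at ωB97M-V/def2-TZVP//B3LYP-D3(BJ)/def2-SVP in the gas phase lies 22.1 kcal/mol under the calculated value.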